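`[o:6]1c(nc(-c2ccccc2)[c:1]1[NH:2][C:4](=[O:7])[C:5](F)(F)F)-c1ccccc1`

On one side of C4-N2 stand the two groups held by C4, the carbonyl oxygen O7 and a trifluoromethyl group joined through C5; on the other, N2 carries H2 and C1, a carbon of an oxazole ring. That ring closes through O6 beside C1, and each of its remaining carbons bears a phenyl group. The molecule is this: `[o:6]1c(nc(-c2ccccc2)[c:1]1[NH:2][C:4](=[O:7])[C:5](F)(F)F)-c1ccccc1`. The axis is C4-N2. What happens here is a turn about the bond from carbon to nitrogen in an N-aryl amide. The two ends of the path share one drawing, with every bond kept in place. The coordinates and energies are those of OrbMol v2 (a neural network potential).

The forecaster read C4-N2 as a partial double bond, fed by the lone pair on N2 into the carbonyl, and reasoned that twisting it would break that overlap. The forecaster took the usual barrier of a simple secondary amide in the gas phase as the starting value. The trifluoromethyl group on C4, pulling electron density from the carbonyl carbon, seemed likely to make that carbon hungrier for the lone pair and to raise the barrier a little. The oxazole ring on N2 pulled the other way, as the freed lone pair could spread into it at the saddle point, although O6 left the ring fairly electron-rich at C1 and a weaker acceptor than a plain electron-poor aryl group. The neighbouring phenyl group was judged to add crowding at the start, with little effect on the barrier. On balance the forecaster let the ring effect slightly outweigh the acyl effect and placed the barrier a little under the amide value. At the saddle point N2 was expected to pyramidalize and the axis to stretch, yet to stop short of a full single bond, the acyl carbon being so electron-poor.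

The potential approximates ωB97M-V/def2-TZVPD. The calculation followed three points, called the outset, the top and the finish. The side of O7 is held by C1 at the outset and by H2 at the finish. The torsion O7-C4-N2-C1 passes from about 0° at the outset to -63° at the top and to about 180° at the finish, and the torsion angle O7-C4-N2-H2 passes from about -175° at the outset to 62° at the top and to about -5° at the finish. At the top C1 and H2 straddle the carbonyl plane and lean toward O7. C4-N2 is 1.37 Å at the outset, 1.44 Å at the top and 1.37 Å at the finish, and the angle sum at N2 moves from 360° through about 335° at the top to 360°. For the axis at the saddle point the guess came to 1.43 Å, 0.01 Å too short. Bonds away from the axis offer a check on how local the motion is. C4-O7 is 1.20 Å at the outset, 1.19 Å at the top and 1.20 Å at the finish, and C4-C5 moves from 1.55 Å at the outset to 1.54 Å at the top and to 1.55 Å at the finish. The group joined through N2-C1 turns as well: the tilt about N2-C1, counted from flat, is about 80° at the outset, about 45° at the top and about 90° at the finish. The energy comes next, and with it the verdict on the forecast. The scale is gas-phase electronic energy, from the starting minimum. The molecule makes a climb of 17.1 kcal/mol to the saddle point. The barrier is that of a single initial conformer. The forecast of 16.5 kcal/mol for the barrier came out 0.6 kcal/mol too low. End minus start is 0.4 kcal/mol, too little to call one the lower. Just one of the two paths over the top was followed.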